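Start with the ring of `[O:2]=[C:7]1[CH2:4][C:6](Cl)=[C:3](c2ccncc2)[CH2:1]1`: what sits where? C7 carries O2 as a carbonyl oxygen and stands between the two methylene carbons C1 and C4. C1 is bonded to C3, which bears the pyridyl group. C4 is bonded to C6, which bears the chlorine, and C3 and C6 share the ring double bond. The whole step reads `Cl[C:6]1=[C:3](c2ccncc2)[CH2:1][C:7](=[O:2])[CH2:4]1>>[O+:2]#[C-:7].Cl[C:6](=[CH2:4])[C:3](c1ccncc1)=[CH2:1]`.

The step drawn here, read from left to right, is a cheletropic loss of carbon monoxide from a cyclic ketone to a diene.

What must change? C1-C7 breaks and C4-C7 breaks, and C7 leaves with O2. C3-C1 rises to a double bond, C4-C6 rises to a double bond, C7-O2 rises to a triple bond, and C6-C3 drops to a single bond.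

How high should the climb be? The forecaster reasoned that two carbon-carbon single bonds must stretch in one event. It thought the incipient pi bonds would pay back only part of that cost. It expected the pyridyl group to lower the climb slightly by extending the new diene, and it judged the chlorine nearly neutral. And the overall energy? The forecaster argued that the sigma bonds lost would be worth more than the pi bonds gained. It expected the step to stay uphill in electronic energy, and it reasoned that conjugation in the diene would only partly make up the difference.

Barriers are counted from the reactant at its lowest located minimum; unless something else is named they are given in electronic energy, in the gas phase, at ωB97M-V/def2-TZVP//B3LYP-D3(BJ)/def2-SVP. The calculation finds a barrier in electronic energy above the reactant at its lowest located minimum at ωB97M-V/def2-TZVP//B3LYP-D3(BJ)/def2-SVP in the gas phase that comes to 56.9 kcal/mol. On the height of the climb, the blind forecast of 49.0 kcal/mol for the barrier in electronic energy above the reactant at its lowest located minimum at ωB97M-V/def2-TZVP//B3LYP-D3(BJ)/def2-SVP in the gas phase came out 7.9 kcal/mol too low.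

Now change the kind of energy, one term at a time. Zero-point energy comes next, and with it you have a barrier in electronic energy with zero-point energy above the reactant at its lowest located minimum at ωB97M-V/def2-TZVP//B3LYP-D3(BJ)/def2-SVP in the gas phase that comes to 54.2 kcal/mol. Enthalpy gives a barrier in enthalpy above the reactant at its lowest located minimum at ωB97M-V/def2-TZVP//B3LYP-D3(BJ)/def2-SVP in the gas phase that comes to 54.5 kcal/mol. Free energy brings a barrier in free energy (harmonic, 1 atm) above the reactant at its lowest located minimum at ωB97M-V/def2-TZVP//B3LYP-D3(BJ)/def2-SVP in the gas phase that comes to 54.0 kcal/mol. What about the low modes? Their treatment gives a barrier in free energy (low modes after Grimme, 1 atm) above the reactant at its lowest located minimum at ωB97M-V/def2-TZVP//B3LYP-D3(BJ)/def2-SVP in the gas phase that comes to 54.0 kcal/mol.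

A standard state says at which pressure or concentration every species is counted, and for dissolved species that is a fixed molar concentration. Switch the standard state and you have a barrier in free energy (harmonic, 1 M) above the reactant at its lowest located minimum at ωB97M-V/def2-TZVP//B3LYP-D3(BJ)/def2-SVP in the gas phase that comes to 54.0 kcal/mol. Do both and you reach a barrier in free energy (low modes after Grimme, 1 M) above the reactant at its lowest located minimum at ωB97M-V/def2-TZVP//B3LYP-D3(BJ)/def2-SVP in the gas phase that comes to 54.0 kcal/mol.

Now hold the geometries still and change the method. On the geometries optimised at B3LYP-D3(BJ)/def2-SVP, the saddle point's and those of the minima on both sides, the barrier in electronic energy above the reactant at its lowest located minimum in the gas phase comes to 56.2 kcal/mol at B3LYP-D3(BJ)/def2-SVP, 56.6 kcal/mol at M06-2X/6-31G(d), 63.4 kcal/mol at PBE0-D3(BJ)/def2-SVP, 59.4 kcal/mol at PBE0-D3(BJ)/def2-TZVP and 56.9 kcal/mol at ωB97M-V/def2-TZVP. Taking the comparisons in turn, going from B3LYP-D3(BJ)/def2-SVP to M06-2X/6-31G(d)//B3LYP-D3(BJ)/def2-SVP, in electronic energy in the gas phase, moves the barrier, counted from the reactant at its lowest located minimum, by 0.5 kcal/mol, which counts as about the same. Next, going from B3LYP-D3(BJ)/def2-SVP to PBE0-D3(BJ)/def2-SVP//B3LYP-D3(BJ)/def2-SVP, in electronic energy in the gas phase, raises the barrier, counted from the reactant at its lowest located minimum, by 7.2 kcal/mol. Then, going from B3LYP-D3(BJ)/def2-SVP to PBE0-D3(BJ)/def2-TZVP//B3LYP-D3(BJ)/def2-SVP, in electronic energy in the gas phase, raises the barrier, counted from the reactant at its lowest located minimum, by 3.3 kcal/mol.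

Where does the step lead? The path closes with a reaction energy of 24.6 kcal/mol in electronic energy between the minima at the two ends of the path at ωB97M-V/def2-TZVP//B3LYP-D3(BJ)/def2-SVP in the gas phase. Its ends also show a reaction energy of 30.5 kcal/mol in electronic energy between the minima at the two ends of the path at B3LYP-D3(BJ)/def2-SVP in the gas phase. The separated molecules give a reaction energy of 25.7 kcal/mol in electronic energy between the separate, relaxed molecules of the two sides at ωB97M-V/def2-TZVP//B3LYP-D3(BJ)/def2-SVP in the gas phase. The blind forecast of 7.0 kcal/mol for the reaction energy in electronic energy between the separate, relaxed molecules of the two sides at ωB97M-V/def2-TZVP//B3LYP-D3(BJ)/def2-SVP in the gas phase came out 18.7 kcal/mol too low.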